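The bonds to be made and broken in `CC[C:3](=[CH2:4])[CH:5]=[O:7].C1C[CH:8]=[CH:1]1>>CC[C:3]1=[CH:5][O:7][C@H:8]2CC[C@H:1]2[CH2:4]1` can be read off the labels. Two bonds form: C4-C1 and O7-C8. Nothing on the list breaks outright: the remaining four bonds change their order. C3-C5 rises to a double bond, and C4-C3, C5-O7 and C1-C8 each drop to a single bond.

The unsaturated aldehyde `[CH2:4]=[C:3]([CH:5]=[O:7])CC` brings four of the reacting atoms: the methylene end C4, the ethyl-bearing carbon C3, the carbonyl carbon C5 and the carbonyl oxygen O7. These four form a chain, C4 bonded to C3, C3 to C5 and C5 to O7, with a double bond at either end of it. The cyclobutene `[CH:8]1=[CH:1]CC1` brings the other two, C1 and C8, the carbons of its double bond. As drawn these two carbons are equivalent: each carries one hydrogen and one ring methylene group, so either of them can pair with either end of the chain. The two ends of the chain are different, a carbon at C4 and an oxygen at O7, and each end takes one alkene carbon: C4 bonds to C1, and O7 bonds to C8.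

Counting double bonds gives the balance of the step: the reactants as drawn hold three, and the product `CC[C:3]1=[CH:5][O:7][C@H:8]2CC[C@H:1]2[CH2:4]1` holds one, beside the two new single bonds. That one double bond lies between C3 and C5, in the middle of the former chain, so the ethyl group on C3 ends up on a ring double bond. O7, once a carbonyl oxygen, is now bonded to two carbons, C5 and C8, which makes the product an enol ether. C4 remains a methylene group, now between C3 and C1. The product holds a new six-membered ring of C3, C5, O7, C8, C1 and C4, and C1 and C8 also stay in the four-membered ring.

At the saddle point of this step the reacting atoms form a ring of six atoms, and the transition state is exo.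

Each number in a solvent rests on single points at the gas-phase geometries, in electronic energy at B3LYP-D3(BJ)/def2-SVP, and is set against the gas phase; the barrier is counted from the complex of the two partners; up to 0.5 kcal/mol counts as about the same.

The calculation gives this step a barrier of 19.0 kcal/mol in the gas phase.

In the conductor-like model acetonitrile raises the barrier by 0.2 kcal/mol and toluene raises it by 0.1 kcal/mol: both count as about the same as in the gas phase.

In SMD acetonitrile raises the barrier by 0.4 kcal/mol and toluene raises it by 0.3 kcal/mol: both count as about the same as in the gas phase.

The conductor-like model and SMD lie within 0.5 kcal/mol of each other in the barrier, for each solvent.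

By charge is meant the IAO charge.

The labelled atoms are, as drawn, C3, C4, C5 and O7 of the unsaturated aldehyde and C1 and C8 of the cyclobutene; at them C4-C1 and O7-C8 form, C3-C5 rises to a double bond, and C4-C3, C5-O7 and C1-C8 each drop to a single bond.

At the transition state the labelled atoms bear 0.16 e less charge, signs aside, than at the reactant end of the path.

Take 100 steps computed alike whose labelled atoms bear over 0.10 e less charge, signs aside, at the transition state: acetonitrile in the conductor-like model lowers the barrier in 31 of them, leaves it about the same in 38 and raises it in 31; this step is among the 38 with about the same barrier; in SMD acetonitrile leaves this step's barrier about the same.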